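Start with what sits on the reacting atoms in this reaction: `C[c:3]1[n:7][cH:8][cH:11][n:4][n:1]1.CO[C:10](C)=[CH2:5]>>CO[C@@:10]1(C)[C@H:11]2[CH:8]=[N:7][C@:3](C)([N:1]=[N:4]2)[CH2:5]1`. As drawn, from left to right, this step is a Diels-Alder reaction of an azine with an alkene. What do you see at C3? A methyl group, with the nitrogens N1 and N7 as its ring neighbours. At C11 you find a hydrogen, with N4 and C8 as its ring neighbours. The azine, `C[c:3]1[n:7][cH:8][cH:11][n:4][n:1]1`, is a six-membered ring with three nitrogens. The alkene, `[CH2:5]=[C:10](C)OC`, carries a methoxy group and a methyl group on C10, and C5 is a methylene end. And the product, `CO[C@:10]1(C)[CH2:5][C@:3]2(C)[N:7]=[CH:8][C@H:11]1[N:4]=[N:1]2`? It is bicyclic: C3 and C11 are the bridgeheads, linked by three bridges of two atoms each, namely N1 and N4, N7 and C8, C5 and C10. Which bonds are new? Two bonds form, C3-C5 and C11-C10. Which are gone? None, as drawn: C5-C10 drops to a single bond. In the product, N1-N4 and N7-C8 are drawn double, while C3-N1, C3-N7, N4-C11 and C8-C11 are drawn single. One set of geometries, optimised at B3LYP-D3(BJ)/def2-SVP, serves both levels; a reaction energy is the difference between the separate, relaxed molecules of the two sides; electronic energies in the gas phase are used throughout. At B3LYP/def2-SVP this step's reaction energy is 2.6 kcal/mol; at B3LYP-D3(BJ)/def2-SVP it is -7.5 kcal/mol, a shift of -10.1 kcal/mol; the reaction energy's sign turns between the two levels. In this class, with 586 steps counted, the median shift is -10.4 kcal/mol and eight of ten fall between -12.3 kcal/mol and -8.6 kcal/mol; this step is among those counted and lies inside that span. For a further step of this class, take 10.4 kcal/mol off its reaction energy at B3LYP/def2-SVP to estimate the one at B3LYP-D3(BJ)/def2-SVP; the margin is 1.9 kcal/mol, as far as that span reaches from the median; that margin is on the change of level alone. For this step the rule yields 2.6 kcal/mol less 10.4 kcal/mol, that is -7.8 kcal/mol; at B3LYP-D3(BJ)/def2-SVP the calculation gives -7.5 kcal/mol, 0.3 kcal/mol away, inside the margin.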